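Two molecules meet here, and they can meet in two ways. One is the azide `C[N:4]=[N+:8]=[N-:5]`, the other the alkyne `Clc1ccc(C[C:9]#[CH:1])cc1`. In the azide, N4 carries the methyl group, N8 stands in the middle of the chain with a formal positive charge, and N5 is the terminal nitrogen with a formal negative charge. In the alkyne, C1 is the terminal carbon and bears a hydrogen, while C9 is the substituted carbon and bears the methylene group that leads to the chlorinated benzene ring.

Each end of the azide chain has to find one end of the triple bond, and two bonds form on either path. On the path named substituted carbon at terminal nitrogen, N5 bonds to C9 and N4 bonds to C1, and the product is `C[n:4]1[cH:1][c:9](Cc2ccc(Cl)cc2)[n:5][n:8]1`. On the path named substituted carbon at substituted nitrogen, N4 bonds to C9 and N5 bonds to C1, and the product is `C[n:4]1[n:8][n:5][cH:1][c:9]1Cc1ccc(Cl)cc1`. Either way a ring of five atoms closes, made of N4, N8, N5, C1 and C9. N8 makes no new bond and stays between N4 and N5. The hydrogen stays on C1 and the methylene group stays on C9. The products differ in one point: C9 is bonded to N5 in one and to N4, the nitrogen that holds the methyl group, in the other.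

What is open? How far have the new bonds come at each transition state, does one of each pair stand in front, how high is each barrier, and which path has the lower one?

Start with the path that bonds C9 to N5. At its transition state the reacting atoms form a ring of five atoms, and the optimised structure has lengths of 2.17 Å for N4-C1 and 2.20 Å for N5-C9 at the transition state of the substituted carbon at terminal nitrogen path. How much bonding do these distances carry? By bond order is meant the Wiberg bond order in the IAO basis, at B3LYP-D3(BJ)/def2-SVP. On that measure, N4-C1 has covered 23% of the way to its product bond order at the transition state of the substituted carbon at terminal nitrogen path, and N5-C9 has covered 21% of the way to its product bond order. Does one of the two new bonds stand in front on this path? N4-C1 and N5-C9 are about equally far along at the transition state of the substituted carbon at terminal nitrogen path.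

Now the path that bonds C9 to N4. Its transition state again holds the reacting atoms in a ring of five atoms, and in the optimised structure N4-C9 at the transition state of the substituted carbon at substituted nitrogen path, 2.23 Å, is longer than N5-C1, 2.11 Å. Do the bond orders tell the same story as these distances? Here N4-C9 has covered 21% of the way to its product bond order at the transition state of the substituted carbon at substituted nitrogen path, and N5-C1 has covered 24% of the way to its product bond order. The comparison of the two bonds comes out plainly: N5-C1 and N4-C9 are about equally far along at the transition state of the substituted carbon at substituted nitrogen path.

Where do these two structures stand on their way from the separated molecules to the ring? The transition state is early in both paths.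

That leaves the heights. Both paths start from the same two molecules, and their barriers can be set side by side. What follows is electronic energy at ωB97M-V/def2-TZVP on geometries from B3LYP-D3(BJ)/def2-SVP in the gas phase, with each barrier counted from the separated molecules, wherever nothing else is named. Set against each other in the calculation, going from the substituted carbon at terminal nitrogen path to the substituted carbon at substituted nitrogen path lowers the barrier in electronic energy above the separated molecules at ωB97M-V/def2-TZVP//B3LYP-D3(BJ)/def2-SVP in the gas phase by 1.9 kcal/mol, from 20.0 kcal/mol to 18.1 kcal/mol. With these two barriers in hand, the substituted carbon at substituted nitrogen path is favoured over the substituted carbon at terminal nitrogen path, of the paths computed.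

And the two ring products, how do they compare? The reaction energy in electronic energy between the separate, relaxed molecules of the two sides at ωB97M-V/def2-TZVP//B3LYP-D3(BJ)/def2-SVP in the gas phase on the substituted carbon at terminal nitrogen path, -76.1 kcal/mol, and that on the substituted carbon at substituted nitrogen path, -76.7 kcal/mol, are about the same.

The method that supplied the geometries offers barriers of its own, and there the barrier in electronic energy above the separated molecules at B3LYP-D3(BJ)/def2-SVP in the gas phase on the substituted carbon at substituted nitrogen path, 11.9 kcal/mol, is lower than that on the substituted carbon at terminal nitrogen path, 14.4 kcal/mol.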